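Bonds to change in `COC(=O)[C@:9]12[C@@H]3C[C@@H]3[C@H:1]([CH:7]=[CH:5]1)[O:2][C:3]2=O>>COC(=O)[C:9]1=[CH:5][CH:7]=[CH:1][C@H]2C[C@H]21.O=[C:3]=[O:2]`: C9-C3 and C1-O2 break, C9-C5 rises to a double bond, C7-C1 rises to a double bond, O2-C3 rises to a double bond, and C5-C7 drops to a single bond. No bond forms between atoms that are unbonded in the reactant. The reactant is one molecule in which C9 and C1 are linked by three two-atom paths. One path is the alkene, C5 and C7, each with one hydrogen. The second is the lactone unit, with C3 on C9 and O2 on C1; C3 carries a carbonyl oxygen of its own. The third is a pair of neighbouring cyclopropane carbons, one bonded to C9 and the other to C1, and the remaining ring carbon is a methylene. C9 has no hydrogen: its fourth bond goes to the carbon of a methyl ester group. C1 carries one hydrogen. Two products come out. One is carbon dioxide, made of C3, O2 and the carbonyl oxygen on C3. The other is a ring of six carbons with two double bonds separated by one single bond. At the ends of that diene, C9 now bears the ester group and C1 its hydrogen. Of this reaction's class 30 reactions are computed by us and summarised on a card (the numbers of one class's reactions, counted together); each is, as drawn, a retro-Diels-Alder loss of carbon dioxide from the bicyclic adduct of a 2-pyrone and an alkene; they all start from the adduct of 2-pyrone, methyl 2-pyrone-3-carboxylate or methyl 2-pyrone-5-carboxylate, and an alkene that bears two or three groups on its double bond. Measured from the minimum at the reactant end of the path, every barrier here is an electronic energy at ωB97M-V/def2-TZVP//B3LYP-D3(BJ)/def2-SVP in the gas phase. On the card the middle eight tenths of the barriers run from 37.2 kcal/mol to 40.1 kcal/mol, around a median of 38.5 kcal/mol. On its own members, one left out at a time, the card's estimate errs by 1.2 kcal/mol on the mean and stays within two kcal/mol for 93% of them. The card's estimate for this reaction, made without it, comes to 38.5 kcal/mol. For this reaction the calculation gives a barrier of 26.1 kcal/mol. Of the card's barriers eight in ten fill a range, and this one lies under its lower end. By 12.4 kcal/mol the estimate is too high: a miss larger than the card's mean error, 1.2 kcal/mol. At the saddle point, for C9-C3 the card's middle eight tenths run from 1.77 Å to 1.85 Å, the card's estimate is 1.81 Å, the calculated length 1.81 Å; for C1-O2 the card's middle eight tenths run from 2.11 Å to 2.23 Å, the card's estimate is 2.17 Å, the calculated length 2.06 Å.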